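`C[Si:2](C)(C)[C:5](c1ccc(Cl)cc1)=[O:1]>>C[Si:2](C)(C)[O:1][C:5]c1ccc(Cl)cc1`

`C[Si:2](C)(C)[C:5](c1cccc(C#N)c1)=[O:1]>>C[Si:2](C)(C)[O:1][C:5]c1cccc(C#N)c1`

Each of the two reactions drawn here, read from left to right, is a 1,2-shift of silicon from carbon to oxygen in an acylsilane.

Same in the 4-chlorophenyl member and the 3-cyanophenyl member: a trimethylsilyl group with its silicon Si2 bonded to the carbonyl carbon C5, a carbonyl oxygen O1 double-bonded to C5, and a substituted benzene ring as the third substituent on C5. The bond changes are shared too. Si2-O1 forms, Si2-C5 breaks, and C5-O1 drops to a single bond. The three methyl groups on Si2 and the bond from C5 to the ring stay as drawn.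

The one change is the ring substituent. The 4-chlorophenyl member has a chlorine on the ring carbon para to the carbon bonded to C5. The 3-cyanophenyl member has a cyano group on a ring carbon meta to that carbon. The ring carbon bonded to C5 is the atom next to the reacting centre, and in both members the varied group is further off, out on the ring.

Each product is a siloxycarbene: O1 links Si2 to C5, and C5 has two bonds, one to O1 and one to the ring, with no hydrogen. The chlorine and the cyano group stay on their ring carbons.

The two barriers have the same kind of zero: the reactant at its lowest located minimum; both levels use one set of geometries, optimised at B3LYP-D3(BJ)/def2-SVP; two barriers that lie 1.0 kcal/mol or less apart count as too close to call; electronic energy and the gas phase apply to every barrier here.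

At B3LYP-D3(BJ)/def2-SVP one finds a barrier of 35.2 kcal/mol for the 4-chlorophenyl member and of 36.2 kcal/mol for the 3-cyanophenyl member: the two lie 1.0 kcal/mol apart, too close to call.

At B3LYP-D3(BJ)/def2-TZVP the calculation gives 31.8 kcal/mol for the 4-chlorophenyl member and 33.0 kcal/mol for the 3-cyanophenyl member: the 4-chlorophenyl member has the lower barrier, by 1.2 kcal/mol.

The change from B3LYP-D3(BJ)/def2-SVP to B3LYP-D3(BJ)/def2-TZVP moves the 4-chlorophenyl member's barrier by -3.4 kcal/mol and the 3-cyanophenyl member's by -3.2 kcal/mol; the gap between the two, counted as the 3-cyanophenyl member's barrier less the 4-chlorophenyl member's, changes from +1.0 kcal/mol to +1.2 kcal/mol, by 0.2 kcal/mol.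

Across 98 counted pairs of 80 reactions in this class, the sizes of the moves have these medians: 3.5 kcal/mol for a barrier, 0.2 kcal/mol for a gap; for eight of ten gaps the move is 0.5 kcal/mol or less; among the 60 pairs with a called gap at B3LYP-D3(BJ)/def2-SVP the order is the same at B3LYP-D3(BJ)/def2-TZVP for 57, the other way round for none and too close to call for 3; the count takes in this pair too.

Turning to a further pair of the class, carry the gap over from B3LYP-D3(BJ)/def2-SVP to B3LYP-D3(BJ)/def2-TZVP unchanged and allow 0.5 kcal/mol, which covers eight cases of ten; a barrier by itself moves by 3.5 kcal/mol in the median, at least twice as far as a gap (0.2 kcal/mol); these numbers are on the change of level alone, not on how true either level is.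

With 0.2 kcal/mol, the move of this pair's gap lies within the allowance of 0.5 kcal/mol; too close to call at B3LYP-D3(BJ)/def2-SVP, the pair's order is called at B3LYP-D3(BJ)/def2-TZVP: the 4-chlorophenyl member has the lower barrier.

How often such an estimate holds was counted on some computed cases of the class; for further cases it may hold less often.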